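Begin with the ring of five atoms in which the bonds change, and read it off the reaction as drawn: `c1csc([C:5]#[N+:3][O-:6])c1.C1CC1[C:2]#[CH:9]>>c1csc(-[c:5]2[n:3][o:6][c:2](C3CC3)[cH:9]2)c1`. Go round it by the labels. C5 carries the thiophene ring and is bonded to N3, and N3 is bonded to O6. On the other partner, C2 carries the cyclopropyl ring and C9 carries the hydrogen. Two new bonds close the ring: C5-C9 and O6-C2. As drawn, from left to right, this step is a 1,3-dipolar cycloaddition of a nitrile oxide to an alkyne.

So how high is the barrier? And which of its several correct values do you quote? Both questions need a convention. Here it is: energies are given in electronic energy at ωB97M-V/def2-TZVP//B3LYP-D3(BJ)/def2-SVP in the gas phase and a barrier is counted from the separated molecules, unless something else is named. On that count the saddle point has a barrier of 14.6 kcal/mol at ωB97M-V/def2-TZVP//B3LYP-D3(BJ)/def2-SVP in the gas phase, in electronic energy, above the separated molecules.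

Now walk through the kinds of energy. Zero-point energy is the vibrational energy that a molecule keeps even in its lowest state. With that term included, the calculation gives a barrier of 14.9 kcal/mol at ωB97M-V/def2-TZVP//B3LYP-D3(BJ)/def2-SVP in the gas phase, in electronic energy with zero-point energy, above the separated molecules. The barrier, counted from the separated molecules, moves by 0.3 kcal/mol when electronic energy with zero-point energy takes the place of electronic energy at B3LYP-D3(BJ)/def2-SVP in the gas phase: the two values count as about the same. What about enthalpy? The saddle point then has a barrier of 14.8 kcal/mol at ωB97M-V/def2-TZVP//B3LYP-D3(BJ)/def2-SVP in the gas phase, in enthalpy, above the separated molecules.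

Free energy comes next, and you find a barrier of 26.1 kcal/mol at ωB97M-V/def2-TZVP//B3LYP-D3(BJ)/def2-SVP in the gas phase, in free energy (harmonic, 1 atm), above the separated molecules. The barrier, counted from the separated molecules, rises by 11.5 kcal/mol when free energy (harmonic, 1 atm) takes the place of electronic energy at B3LYP-D3(BJ)/def2-SVP in the gas phase. And the low modes? Treated separately, they give a barrier of 27.6 kcal/mol at ωB97M-V/def2-TZVP//B3LYP-D3(BJ)/def2-SVP in the gas phase, in free energy (low modes after Grimme, 1 atm), above the separated molecules. Then change the standard state. The harmonic treatment gives a barrier of 24.3 kcal/mol at ωB97M-V/def2-TZVP//B3LYP-D3(BJ)/def2-SVP in the gas phase, in free energy (harmonic, 1 M), above the separated molecules, and the treatment of the low modes gives a barrier of 25.7 kcal/mol at ωB97M-V/def2-TZVP//B3LYP-D3(BJ)/def2-SVP in the gas phase, in free energy (low modes after Grimme, 1 M), above the separated molecules.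

Where does the count start? Two partners offer you two zeros: the separated molecules and the complex that they form. Counted from the complex of the two partners the barrier in electronic energy at B3LYP-D3(BJ)/def2-SVP in the gas phase is 5.8 kcal/mol higher than counted from the separated molecules. The depth of the complex is no sharp number here: in a double-zeta basis close partners borrow each other's basis functions, and that lowers both the complex and the transition state by a few kcal/mol against the separated molecules. Now take the complex as your zero and go back to the bare electronic energy. From there the calculation gives a barrier of 18.9 kcal/mol at ωB97M-V/def2-TZVP//B3LYP-D3(BJ)/def2-SVP in the gas phase, in electronic energy, above the complex of the two partners. The same zero in free energy carries a barrier of 21.0 kcal/mol at ωB97M-V/def2-TZVP//B3LYP-D3(BJ)/def2-SVP in the gas phase, in free energy (harmonic, 1 atm), above the complex of the two partners.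

And where does the step lead? The path ends with a reaction energy of -81.4 kcal/mol at ωB97M-V/def2-TZVP//B3LYP-D3(BJ)/def2-SVP in the gas phase, in electronic energy, between the minima at the two ends of the path. The same path carries a reaction energy of -75.3 kcal/mol at B3LYP-D3(BJ)/def2-SVP in the gas phase, in electronic energy, between the minima at the two ends of the path.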